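Notes to self on one step. First thought on seeing the structures: the forecaster reasoned that a charge-separated substrate should be badly destabilised. The step as drawn: `C1CCC[NH+:11]1[C@:7]([O-:6])(c1cc(Oc2ccccc2)ccc1N(C(C)C)C(=O)[C@H]1CC[C@H](CC)CC1)OC.[c:5]1(=[O:3])[nH:1]cccc1>>c1cc(Oc2ccc(N(C([C@H]3CC[C@@H](CC3)CC)=O)C(C)C)c([C@:7]([OH:6])(OC)[N:11]3CCCC3)c2)ccc1.c1c[c:5]([n:1]cc1)[OH:3]`. In kind, the step is a proton relay via 2-pyridone that turns a zwitterionic tetrahedral adduct into the neutral form.

Reading the drawing: in the substrate, C7 carries a methoxy group, O6 with its negative charge, and N11 with its positive charge and H11. In the pyridone, N1 bears H1 and C5 bears O3. Two bonds form, O6-H1 and H11-O3, and two break, N11-H11 and N1-H1.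

Now the forecaster's reasoning on the energy. The forecaster argued that O6 and N11 on one carbon would pair a very strong base with a fairly strong acid. It reasoned that neutralising this pair should release a great deal of energy even with the cost of the less favoured hydroxypyridine tautomer. The forecaster concluded that the step should be strongly exergonic and that the barrier should stay down. Loss of zero-point energy in the two stretching modes being broken should push the free-energy barrier down further.

Then the forecaster's reasoning on the geometry. The forecaster reasoned that the alkoxide should be far more basic than anything else present. H1 should go first and should sit almost entirely on O6 at the saddle. The forecaster pictured O6-H1 there as close to a finished hydroxyl bond. The pyridone should then look like a pyridonate whose O3 pulls H11 off N11. That second transfer should come behind the first. The forecaster judged that H11 should stay nearer N11 because the step should be exergonic, and that H11-O3 should be long at the transition state.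

Now the calculation. The neural network potential OrbMol v2 supplied both geometries and energies. Counting starts at the path's first minimum, with gas-phase free energy (low modes treated after Grimme, at 298 K and 1 atm); in that minimum the molecules form one complex.

The overall energy change comes out as a reaction energy of -2.2 kcal/mol, between the minima at either end, where the products remain together as one complex. At this level, and between these minima, the step is less exergonic than the forecaster expected. The climb comes out as a barrier of 1.6 kcal/mol. The blind forecast of 3.0 kcal/mol for the barrier proved 1.4 kcal/mol too high. The start is one located arrangement of the partners, in one conformer, which need not be the lowest.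

Next, the hydrogens on their donor atoms. The reactant has an N1-H1 distance of 1.05 Å at the reactant end and N11-H11 at 1.04 Å in the path's first minimum. The saddle point has N1-H1 at 1.33 Å at the saddle and N11-H11 at 1.09 Å at the saddle point. N1-H1 at the transition state, 1.33 Å, is longer than N11-H11, 1.09 Å. GFN2-xTB supplied the bond orders, of Wiberg's kind. For the bonds that break, the transition state shows N1-H1 with a bond order of 0.38 at the saddle point and N11-H11 with a bond order of 0.72. Among the bonds between heavy atoms, the same structure has C7-O6 with a bond order of 1.13, C7-N11 with a bond order of 0.79 and O3-C5 with a bond order of 1.39.

Now the bonds that form, O6 as the opening case. The product has an O6-H1 distance of 0.99 Å at the product end. The computed saddle point has O6-H1 with a bond order of 0.49 at the saddle and O6-H1 at 1.16 Å in the transition structure. The forecast of 1.08 Å for O6-H1 came out 0.08 Å too short.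

Over at O3, the product shows H11-O3 measuring 1.00 Å at the end of the path. The transition state has H11-O3 with a bond order of 0.17 in the transition state and H11-O3 at 1.52 Å at the saddle. The forecast of 1.40 Å for H11-O3 ended up 0.12 Å too short. The potential approximates ωB97M-V/def2-TZVPD. A shift fitted to DFT on steps of this kind lowered the energy of the saddle point by three tenths of a kcal/mol.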